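`CS[C:4](=[S:1])[O:6][CH2:5]/[CH:9]=[CH:8]/c1ccc(Br)cc1`

The bonds to be made and broken are S1-C8 and O6-C5, as the drawn step shows: `CS[C:4](=[S:1])[O:6][CH2:5]/[CH:9]=[CH:8]/c1ccc(Br)cc1>>CS[C:4]([S:1][C@H:8](c1ccc(Br)cc1)[CH:9]=[CH2:5])=[O:6]`. As drawn, from left to right, this step is a [3,3] rearrangement of an O-allylic thiono compound to the S-allylic thiolo compound, drawn as one step. S1-C8 forms and O6-C5 breaks. C4 carries the methylsulfanyl group, with S1 double-bonded and O6 single-bonded to it in the reactant. In the product, C4-O6 rises to a double bond and S1-C4 drops to a single bond. Along the three-carbon chain, C5-C9 rises to a double bond and C9-C8 drops to a single bond. C5 is a methylene end, while C8 bears the bromophenyl ring and, as drawn, is a stereocentre in the product.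

How long are the two reacting bonds at the saddle point, does one run ahead of the other, and where between reactant and product does that point lie? The two ends of the path offer a reference, with O6-C5 at 1.45 Å at the reactant end of the path and S1-C8 at 1.87 Å at the product end of the path. Between them, the optimised saddle point has 2.73 Å for S1-C8 and 2.06 Å for O6-C5 at the transition state. There the reacting atoms form a ring of six atoms, arranged as a boat.

To follow the progress of each bond, note that the charges are IAO charges and the bond orders are of Wiberg's kind, in the IAO basis, at B3LYP-D3(BJ)/def2-SVP. S1-C8 stands at 25% of its change in bond order at the transition state, and O6-C5 stands at 66% of its change in bond order. As for the sequence, along the path S1-C8 lags behind O6-C5. The remaining bonds of the ring are caught in passage, with C4-O6 with a bond order of 1.49 at the transition state and S1-C4 with a bond order of 1.35. The three-carbon chain shows C5-C9 with a bond order of 1.46 and C9-C8 with a bond order of 1.44. On average the two forming and breaking bonds stand at 46% of their change in bond order. The path runs in one stage, and the transition state is central.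

How does charge shift at the ends of the reacting bonds? The calculation pairs a charge of -0.30 e on O6 at the reactant end of the path with a charge of -0.40 e on O6 at the transition state. At the allylic terminus it pairs a charge of -0.11 e on C8 at the reactant end of the path with a charge of -0.04 e on C8 at the transition state.

What remains is the height of the step and where it ends. Here the level is ωB97M-V/def2-TZVP//B3LYP-D3(BJ)/def2-SVP in the gas phase, energies are told in electronic energy and a barrier is measured from the reactant at its lowest located minimum, save where something else is named. The climb comes out as a barrier that comes to 29.9 kcal/mol in electronic energy above the reactant at its lowest located minimum at ωB97M-V/def2-TZVP//B3LYP-D3(BJ)/def2-SVP in the gas phase. The step closes with a reaction energy that comes to -9.3 kcal/mol in electronic energy between the reactant and the product, each at its lowest located minimum at ωB97M-V/def2-TZVP//B3LYP-D3(BJ)/def2-SVP in the gas phase.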